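How high is the barrier for `C/[N:7]=[C:6](\C)[O:5][c:2]1cccc(Cl)c1>>C[N:7]([C:6](C)=[O:5])[c:2]1cccc(Cl)c1`, and what does its transition state look like?

The forecaster thought of an aryl group migrating from oxygen to nitrogen, with N7 attacking the ring carbon C2 as the bond to O5 gave way. Let us go through the drawing slowly, atom by atom. On the left, N7 carries a methyl group and a double bond to C6. C6 carries a methyl group and O5, and O5 is bonded to C2 of a six-membered carbon ring. That ring has a chlorine meta to C2. On the right, N7 is bonded to C2, to C6 and to its methyl group, and C6 carries a double bond to O5.

The step drawn here, read from left to right, is a Chapman rearrangement.

So C2-N7 forms and C2-O5 breaks, while O5-C6 rises to a double bond and C6-N7 drops to a single bond.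

What should such a change cost? The forecaster pictured a tight cyclic arrangement through N7, C6, O5 and C2. The forecaster reasoned that bringing the nitrogen lone pair onto C2 inside that ring would bend the angles at C6 severely. The forecaster argued that the ring would have to accept negative charge at C2 with no strongly withdrawing group ortho or para to it. The forecaster judged that the meta chlorine would help only inductively. The methyl group on N7 should raise the nucleophilicity somewhat, but the forecaster thought that this could not compensate. The forecaster inferred a figure for the barrier from these points.

And the geometry? The forecaster expected the two partial bonds at C2 to be long and of comparable length. The forecaster reasoned that making and breaking would be tightly coupled through that shared carbon. The forecaster thought that C2-N7 would be slightly the longer because nitrogen was the larger atom. The forecaster argued that the driving force toward the amide carbonyl would pull the transition state early. The forecaster concluded that the tight geometry would force the system roughly midway, and the forecaster judged the position to be central.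

Keep those expectations in mind while we turn to the calculation, beginning with the energies.

Barriers are counted from the minimum at the reactant end of the path; unless something else is named they are given in electronic energy, in the gas phase, at ωB97X-D/def2-TZVP//B3LYP-D3(BJ)/def2-SVP.

Take the two ends of the path to begin with: the step carries a reaction energy of -18.6 kcal/mol in electronic energy between the minima at the two ends of the path at ωB97X-D/def2-TZVP//B3LYP-D3(BJ)/def2-SVP in the gas phase. For the climb between them, the calculation yields a barrier of 39.8 kcal/mol in electronic energy above the minimum at the reactant end of the path at ωB97X-D/def2-TZVP//B3LYP-D3(BJ)/def2-SVP in the gas phase. The blind forecast of 42.0 kcal/mol for the barrier in electronic energy above the minimum at the reactant end of the path at ωB97X-D/def2-TZVP//B3LYP-D3(BJ)/def2-SVP in the gas phase lies 2.2 kcal/mol over the calculated value.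

How far apart do the atoms stand at the top of that climb? The forming bond reaches C2-N7 at 1.42 Å at the product end of the path. The optimised structure has C2-N7 at 1.81 Å at the transition state. The forecast of 1.95 Å for C2-N7 is 0.14 Å longer than the calculated value and counts as a hit.

Now the bond that breaks, which starts from C2-O5 at 1.38 Å at the reactant end of the path. In the computed structure we then find C2-O5 at 1.68 Å at the transition state. The forecast of 1.90 Å for C2-O5 is 0.22 Å longer than the calculated value.

Lengths are one measure, and bond orders and charges are another. The charges are IAO charges and the bond orders are of Wiberg's kind, in the IAO basis, at B3LYP-D3(BJ)/def2-SVP.

On that footing the two bonds on C2 show C2-N7 with a bond order of 0.52 at the transition state and C2-O5 with a bond order of 0.59. The two bonds to C6 come with O5-C6 with a bond order of 1.26 and C6-N7 with a bond order of 1.56.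

What do the two heteroatoms carry? For nitrogen the calculation has N7 with a charge of -0.33 e at the reactant end of the path against N7 with a charge of -0.22 e at the transition state. For oxygen the pair is O5 with a charge of -0.32 e at the reactant end of the path against O5 with a charge of -0.39 e at the transition state.

That leaves your second question, how far each bond has come. C2-N7 stands at 50% of its change in bond order, and C2-O5 stands at 41% of its change in bond order. On average the two forming and breaking bonds stand at 45% of their change in bond order, with a synchronicity of 0.90 at the transition state. Along the path the bonds change in one stage. The blind forecast that the transition state would be central holds: the saddle point is central.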